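The bonds at stake come straight from `CCC(=O)C[C:7](=[O:5])[CH2:9][SiH3:6]>>CCC(=O)C[C:7]([O:5][SiH3:6])=[CH2:9]`. Si6-O5 forms. Si6-C9 breaks. As drawn, from left to right, this step is a 1,3-shift of a silyl group from carbon to oxygen. The reactant, `CCC(=O)C[C:7](=[O:5])[CH2:9][SiH3:6]`, is an open-chain diketone. C7 is a carbonyl carbon, double-bonded to O5 and single-bonded to C9 and to a methylene carbon that links it to the second carbonyl group, which bears an ethyl group. C9 is a methylene carbon between C7 and Si6, and Si6 carries three hydrogens. The product, `[CH2:9]=[C:7](CC(=O)CC)[O:5][SiH3:6]`, is a silyl enol ether with a ketone group in its chain. O5 now stands between C7 and Si6, and C9 is a terminal methylene carbon bonded only to C7 and its two hydrogens. C7-O5 drops to a single bond. C9-C7 rises to a double bond. Only the level of the energy changes: the geometries are those of B3LYP-D3(BJ)/def2-SVP; by reaction energy is meant the difference between the reactant and the product, each at its lowest located minimum; electronic energies in the gas phase are used throughout. From B3LYP/def2-SVP to B3LYP-D3(BJ)/def2-SVP this step's reaction energy goes from -4.8 kcal/mol to -3.7 kcal/mol; that is a shift of +1.1 kcal/mol. For this class (203 counted steps), the shift has a median of +1.4 kcal/mol, eight of ten from +0.2 kcal/mol to +2.8 kcal/mol; this step, one of those counted, lies inside that span. With a further step of this class in hand, the estimate of the reaction energy at B3LYP-D3(BJ)/def2-SVP is the value at B3LYP/def2-SVP plus 1.4 kcal/mol, give or take 1.4 kcal/mol, that span's farthest reach from its median; that margin is on the change of level alone. Worked on this step, -4.8 kcal/mol plus 1.4 kcal/mol makes -3.4 kcal/mol, where B3LYP-D3(BJ)/def2-SVP gives -3.7 kcal/mol, 0.3 kcal/mol away, inside the margin.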